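Which bonds have to be made and broken in this step, how high is its barrier, and what margin do I keep on a further step of the same class?

Let us read the bonds off the drawing: `CC[C:2](=[O:6])[CH-:8][N+:3]#[C:7]C(OC)OC>>CC[c:2]1[o:6][c:7](C(OC)OC)[n:3][cH:8]1`. The step drawn here, read from left to right, is a ring closure of a C-acyl nitrile ylide to an oxazole.

The one bond to make is C7-O6, and the drawing breaks no bond outright. The reactant is an open chain. The carbonyl carbon C2 bears an ethyl group and the oxygen O6, and it is joined to C8. C8 carries one hydrogen and the formal negative charge, and it is joined to N3, which carries the formal positive charge. N3 is triple-bonded to C7, and C7 bears the dimethoxymethyl group. C7 and O6 stand at the two ends of the chain C7, N3, C8, C2, O6, so the new bond closes a ring. C2-O6 drops to a single bond, C8-C2 rises to a double bond, and C7-N3 drops to a double bond. The product `CC[c:2]1[cH:8][n:3][c:7](C(OC)OC)[o:6]1` is a neutral oxazole with a five-membered ring, in which O6 now bears both C2 and C7.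

In the steps of this class one molecule passes through the saddle point; either barrier is a height above the reactant at its lowest located minimum; energies, harmonic frequencies and geometries are from B3LYP-D3(BJ)/def2-SVP, the gas ideal, 1 atm, 298.15 K. Zero-point energy, thermal enthalpy and entropy all change on the way up; the first two changes, and minus the temperature times the third, make the electronic barrier a free energy of activation. +0.6 kcal/mol: that is the correction of this step, whose barrier is 4.0 kcal/mol in electronic energy and 4.6 kcal/mol in free energy. One molecule keeps its translation and nearly all its rotation: the entropy term alone comes to +1.1 kcal/mol. 54 steps counted for the class: a median correction of +0.9 kcal/mol, four in five between 0.0 kcal/mol and +1.6 kcal/mol; this step's correction lies inside that range. With only the electronic barrier of a further step in hand: add 0.9 kcal/mol, keep 0.9 kcal/mol as margin; at least four of five counted steps lay inside. On this step the rule predicts 4.9 kcal/mol, the calculation finds 4.6 kcal/mol, 0.3 kcal/mol away, inside the margin.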